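`C/[N:8]=[CH:4]/[N-:7][N+:5]#[C:1]c1cc(F)cc(F)c1`

The step starts with a difluorophenyl ring on C1 and a methyl group on N8: `C/[N:8]=[CH:4]/[N-:7][N+:5]#[C:1]c1cc(F)cc(F)c1>>C[n:8]1[cH:4][n:7][n:5][c:1]1-c1cc(F)cc(F)c1`. As drawn, from left to right, this step is a ring closure of an N-imidoyl nitrile imine to a 4H-1,2,4-triazole. The open chain of the reactant runs from C1 through N5, N7 and C4 to N8. C1 carries the aryl group and is triple-bonded to N5, which bears the formal positive charge. N7, next along the chain, bears the formal negative charge and is singly bonded to C4. C4 carries one hydrogen and is double-bonded to N8. The two fluorines stand meta to the aryl carbon attached to C1. The end atoms of the chain, C1 and N8, are the pair that must meet. C1-N8 forms, and this new bond closes a five-membered ring. C1-N5 drops to a double bond. N7-C4 rises to a double bond. C4-N8 drops to a single bond. The product is a neutral triazole with no formal charges: C1 bears the aryl group and is bonded to both N5 and N8, and N8 bears the methyl group. On geometries from B3LYP-D3(BJ)/def2-SVP throughout: electronic energies in the gas phase, with barriers from the reactant at its lowest located minimum. Between B3LYP-D3(BJ)/def2-SVP and ωB97M-V/def2-TZVP this step's barrier moves by -1.3 kcal/mol: from 5.9 kcal/mol to 4.6 kcal/mol. The median move among 65 steps of its class computed alike is -1.1 kcal/mol; eight of ten are found in the span from -1.8 kcal/mol to -0.8 kcal/mol: this step lies inside that span. For a next step computed alike expect the barrier at ωB97M-V/def2-TZVP within 0.7 kcal/mol of its barrier at B3LYP-D3(BJ)/def2-SVP plus the class's median: it held in eight of ten or more of these steps. Taken as it is, this step's barrier at B3LYP-D3(BJ)/def2-SVP misses the one at ωB97M-V/def2-TZVP by 1.3 kcal/mol; the median puts the sum at 4.8 kcal/mol, a distance of 0.2 kcal/mol: within the allowance. This step does not belong to the 65 steps counted.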